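Start with what hangs on the atoms that react. In `CC[CH:8]=[N+:7]=[N-:5]`, C8 carries an ethyl group and one hydrogen, and beyond it stand N7 and N5, which carry no group at all. N7 bears a formal plus charge and N5 a formal minus charge, and N5 is the open end of the chain. In `C/[CH:6]=[CH:2]/C=O`, the carbon-carbon double bond runs between C6 and C2. C6 carries a methyl group and one hydrogen, C2 carries an aldehyde group and one hydrogen, and the methyl and aldehyde groups stand trans across that double bond as drawn. Written out, the whole step is `CC[CH:8]=[N+:7]=[N-:5].C/[CH:6]=[CH:2]/C=O>>CC[C@@H:8]1[N:7]=[N:5][C@@H:6](C)[C@@H:2]1C=O`.

As drawn, from left to right, this step is a 1,3-dipolar cycloaddition of a diazo compound to an alkene.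

Now follow the atoms across the arrow. C8-C2 is a new bond, joining the ethyl-bearing carbon to the aldehyde-bearing carbon. N5-C6 is a new bond as well, joining the open nitrogen end to the methyl-bearing carbon. These are the two bonds that form, and no bond breaks outright. C2-C6 drops to a single bond, and C8-N7 drops to a single bond. N7-N5 is drawn as a double bond on both sides of the arrow. The formal charges on N7 and N5 are gone from the drawing of the product.

Count the neighbours as a check. C8, C2 and C6 each have three in the starting molecules and four in the product, and N5 goes from one neighbour to two, while N7 has two on both sides.

The product `CC[C@@H:8]1[N:7]=[N:5][C@@H:6](C)[C@@H:2]1C=O` is a five-membered ring of three carbons and two nitrogens. Going round it, C8 is bonded to N7 and C2, C2 to C6, C6 to N5, and N5 to N7. The ethyl group stays on C8, the aldehyde group on C2 and the methyl group on C6, so C2, with its aldehyde group, stands between the two other substituted ring carbons. The carbon-oxygen double bond of the aldehyde group is drawn the same on both sides. C8, C2 and C6 each keep one hydrogen and each are drawn as stereocentres in the product. At the saddle point the reacting atoms form a ring of five atoms, and the aldehyde's carbonyl group is s-trans to the reacting C2-C6 double bond.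

Counted from the complex of the two partners, the energies are electronic, at B3LYP-D3(BJ)/def2-SVP in the gas phase; how far a bond has come is measured by the share made of its change in Wiberg bond order from end to end of the path. The step has a barrier of 14.4 kcal/mol and a reaction energy of -22.6 kcal/mol. The saddle point has C8-C2 at 2.29 Å (bond order 0.31) and N5-C6 at 2.13 Å (bond order 0.37). At the saddle point the two forming bonds have come 35% of their way on the mean; its class, 657 steps computed alike, has a median of 34%, with eight of ten from 27% to 39%: this step lies inside that span. These steps split at their median reaction energy, -23.3 kcal/mol: the more downhill half has its saddle points at a median of 32%, the other half at 37%: in this class the bonds have come less far at the saddle points of the more downhill steps; this step is of the less downhill half. Beside two other classes computed alike, from the most downhill on, each with its median reaction energy and the median of how far the bonds have come at its saddle points: 223 steps of the kind a 1,3-dipolar cycloaddition of a nitrone to an alkyne: -43.3 kcal/mol, 31%; this step's own class, 657 steps: -23.3 kcal/mol, 34%; 54 steps of the kind an ester pyrolysis (syn elimination of an acid from a carboxylic or carbonic ester): +9.6 kcal/mol, 53%. Eight of ten or more of the steps of this step's class keep within 7 points of its median; allow for as much on a next step of the class; less far the more downhill that next step is. For steps of this kind the more reliable ωB97M-V/def2-TZVP puts the reaction energy about 8 kcal/mol lower than B3LYP-D3(BJ)/def2-SVP does, which would make it about -31 kcal/mol for this step. At ωB97M-V/def2-TZVP the median reaction energy for this step's class would be about -31 kcal/mol in place of -23.3 kcal/mol.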